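`C/[N:4]=[C:3](\C)[O:6][c:9]1ccccc1>>C[N:4]([C:3](C)=[O:6])[c:9]1ccccc1`

`COc1cc[c:9]([O:6]/[C:3](C)=[N:4]/C)cc1>>COc1cc[c:9]([N:4](C)[C:3](C)=[O:6])cc1`

As drawn, from left to right, either reaction is a Chapman rearrangement.

The single change between the two structures is one substituent on the benzene ring: the hydrogen member carries a hydrogen atom on the ring carbon para to C9, and the methoxy member carries a methoxy group there. This position lies further off from the reacting atoms. The group stands on no atom that gains or loses a bond and on no neighbour of one, and two ring carbons separate it from C9 along either side of the ring. In each member the reactant is an aryl imidate. The carbon C3 bears a methyl group, a double bond to N4 and a single bond to O6; N4 carries a methyl group, and O6 links C3 to the ring carbon C9. In both reactions C9-N4 forms and C9-O6 breaks, while O6-C3 rises to a double bond and C3-N4 drops to a single bond. Each product is a tertiary amide, in which N4 bears C3, its methyl group and the ring through C9. The hydrogen member gives the amide with a phenyl ring, and the methoxy member gives the amide with the methoxy group para to C9.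

A gap is called only where it is larger than 1.0 kcal/mol; both members' barriers are counted from the reactant at its lowest located minimum; the geometries come from B3LYP-D3(BJ)/def2-SVP for both kinds of energy, the harmonic frequencies from the same level; all barriers here come from one level, B3LYP-D3(BJ)/def2-SVP, in the gas phase; the free energies are for 298.15 K, each molecule taken as an ideal gas at 1 atm. For the hydrogen member the barrier in electronic energy is 40.8 kcal/mol, for the methoxy member it is 43.3 kcal/mol, a gap of 2.5 kcal/mol with the hydrogen member as the lower. The hydrogen member comes to a barrier of 40.0 kcal/mol in free energy, the methoxy member to one of 41.8 kcal/mol; the hydrogen member's is the lower by 1.8 kcal/mol. The hydrogen member's barrier moves by -0.8 kcal/mol from electronic energy to free energy, the methoxy member's by -1.5 kcal/mol: the gap (the methoxy member's barrier less the hydrogen member's) goes from +2.5 kcal/mol to +1.8 kcal/mol and so moves by 0.7 kcal/mol. Among 178 counted pairs that 132 reactions of the class form, a gap moves by 0.5 kcal/mol in the median where a barrier moves by 1.0 kcal/mol (sizes alone), and by 0.9 kcal/mol or less in eight pairs of ten; counted over the 99 pairs whose gap is called in electronic energy: the same order in free energy in 79, the other order in none, too close to call in 20; this pair is among those counted. As for a further pair of this class, the estimate of the gap in free energy is the gap in electronic energy, to within 0.9 kcal/mol in eight cases of ten; a barrier by itself moves by 1.0 kcal/mol in the median, at least twice as far as a gap (0.5 kcal/mol); these numbers leave aside how near the harmonic treatment comes to the truth. Worked on this pair: a move of 0.7 kcal/mol, within the 0.9 kcal/mol that eight of ten keep; the order of the two holds, with the hydrogen member the lower in electronic energy as in free energy.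

How often such an estimate holds was counted on some computed cases of the class; for further cases it may hold less often.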